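Look at the drawing before anything else: `[CH2:9]=[N+:1]=[N-:2].C[C:5]#[C:8]C(F)F>>C[C:5]1=[C:8](C(F)F)[N:2]=[N:1][CH2:9]1`. What sits on the reacting atoms? C9 carries its two hydrogens, C5 carries a methyl group, and C8 carries the difluoromethyl group. Now make the one change. The second alkyne, `C[C:5]#[C:8]c1ccc(Br)cc1`, has a 4-bromophenyl group on C8, and the two reactions differ in that group and in nothing else. Where does the change sit, then? It sits directly on a reacting atom: C8 is where N2-C8 forms. At the other end of the alkyne, C9-C5 forms at C5, and the methyl group stays on that carbon in both reactions. Two bonds form, and a five-membered ring closes. On the drawing, C9-N1 drops to a single bond, and the triple bond C5-C8 ends as the double bond of the ring.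

What would you expect from the structures alone? The forecaster reasoned that the carbon end of the dipole would be the nucleophilic end, and that the dipole would donate into the empty orbital of the alkyne. The difluoromethyl group should pull electron density through its two fluorines and lower that empty orbital. It should also be small enough to stay out of the way of the approaching dipole. The 4-bromophenyl group should lower the empty orbital as well, but the forecaster argued that its ring would also raise the filled orbital of the alkyne. That filled orbital would do nothing for a dipole acting as the donor. The forecaster expected the aryl alkyne to form a more stabilized complex, and that complex would raise the barrier measured from it. The forecaster concluded that the difluoromethyl member would have the lower barrier, and it guessed a size for the gap.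

Now the barriers: unless something else is named, barriers are counted from the complex of the two partners and given in electronic energy, in the gas phase, at ωB97M-V/def2-TZVP//B3LYP-D3(BJ)/def2-SVP. The blind forecast that the difluoromethyl member would have the lower barrier holds: the barrier in electronic energy above the complex of the two partners at ωB97M-V/def2-TZVP//B3LYP-D3(BJ)/def2-SVP in the gas phase for the 4-bromophenyl member, 22.8 kcal/mol, is higher than that for the difluoromethyl member, 19.0 kcal/mol. On the size of the gap, the blind forecast of 2.0 kcal/mol for the gap by which the difluoromethyl member would lie below the other, both barriers taken in electronic energy above the complex of the two partners at ωB97M-V/def2-TZVP//B3LYP-D3(BJ)/def2-SVP in the gas phase, came out 1.8 kcal/mol too small, which counts as a hit. Read from one member to the other, the barrier in electronic energy above the complex of the two partners at ωB97M-V/def2-TZVP//B3LYP-D3(BJ)/def2-SVP in the gas phase of the 4-bromophenyl member lies 3.8 kcal/mol above that of the difluoromethyl member.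

Now open up each transition state. Bond orders are Wiberg bond orders in the IAO basis, at B3LYP-D3(BJ)/def2-SVP. In the calculation, the transition state is early in both members. How far have the forming bonds C9-C5 and N2-C8 come in each member? The two members are about the same in the mean share of their change in bond order that the two forming bonds have made, the share of its change in bond order that C9-C5 has made and the share of its change in bond order that N2-C8 has made, all at the transition state. How evenly do the two bonds change? In the computed structures, the synchronicity at the transition state of the 4-bromophenyl member, 0.71, is smaller than that at the transition state of the difluoromethyl member, 0.81. And where does each path end? Here the reaction energy in electronic energy between the minima at the two ends of the path at ωB97M-V/def2-TZVP//B3LYP-D3(BJ)/def2-SVP in the gas phase for the difluoromethyl member, -54.7 kcal/mol, is lower than that for the 4-bromophenyl member, -51.4 kcal/mol.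

What do the two barriers look like at the level of the geometries? The difluoromethyl member has a 17.8 kcal/mol barrier in electronic energy above the complex of the two partners at B3LYP-D3(BJ)/def2-SVP in the gas phase for the difluoromethyl member, and the 4-bromophenyl member has a 20.6 kcal/mol barrier in electronic energy above the complex of the two partners at B3LYP-D3(BJ)/def2-SVP in the gas phase for the 4-bromophenyl member.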